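How high is the barrier of this step, and how far does that number differ from one level of theory to the next?

Let us start with the drawing: `CS[C:7](=[S:6])[O:9][c:2]1ccc(-c2cccc(C#N)c2)cc1>>CS[C:7]([S:6][c:2]1ccc(-c2cccc(C#N)c2)cc1)=[O:9]`. On the left, C7 carries a methylthio group, a double bond to S6 and a single bond to O9. O9 is attached to C2 of a benzene ring, and the carbon opposite C2 bears a second benzene ring with a cyano group. On the right, the same ring system sits on S6 through C2, and C7 still carries the methylthio group. Reading across the arrow, C2-S6 forms and C2-O9 breaks. O9-C7 rises to a double bond, and C7-S6 drops to a single bond.

As drawn, from left to right, this step is a 1,3 shift of an aryl group from oxygen to sulfur in O-aryl thiono compounds.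

The saddle point and the minima on both sides were optimised at B3LYP-D3(BJ)/def2-SVP, and every other level here is a single point on those geometries. So two questions are open. How high does the saddle point stand above the reactant? And what number appears when the functional or the basis set is exchanged?

Unless something else is named, barriers are counted from the reactant at its lowest located minimum and given in electronic energy, in the gas phase, at B3LYP-D3(BJ)/def2-SVP. The calculation finds a barrier of 39.6 kcal/mol above the reactant at its lowest located minimum, in electronic energy at B3LYP-D3(BJ)/def2-SVP in the gas phase. Across the whole step it has a reaction energy that comes to -13.6 kcal/mol between the reactant and the product, each at its lowest located minimum, in electronic energy at B3LYP-D3(BJ)/def2-SVP in the gas phase.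

Now leave out the dispersion term and keep the basis set, which brings us to a barrier of 39.8 kcal/mol above the reactant at its lowest located minimum, in electronic energy at B3LYP/def2-SVP//B3LYP-D3(BJ)/def2-SVP in the gas phase. Beside it stands a reaction energy that comes to -13.5 kcal/mol between the reactant and the product, each at its lowest located minimum, in electronic energy at B3LYP/def2-SVP//B3LYP-D3(BJ)/def2-SVP in the gas phase. At B3LYP-D3(BJ)/def2-SVP, in electronic energy, the D3(BJ) dispersion term moves the barrier, counted from the reactant at its lowest located minimum, by 0.2 kcal/mol: the two values count as about the same.

Next, restore the dispersion term and exchange the basis set. This level has a barrier of 38.9 kcal/mol above the reactant at its lowest located minimum, in electronic energy at B3LYP-D3(BJ)/6-31G(d)//B3LYP-D3(BJ)/def2-SVP in the gas phase. Its partner for the whole step is a reaction energy that comes to -13.3 kcal/mol between the reactant and the product, each at its lowest located minimum, in electronic energy at B3LYP-D3(BJ)/6-31G(d)//B3LYP-D3(BJ)/def2-SVP in the gas phase. From B3LYP-D3(BJ)/def2-SVP to B3LYP-D3(BJ)/6-31G(d)//B3LYP-D3(BJ)/def2-SVP the barrier, counted from the reactant at its lowest located minimum, moves by 0.7 kcal/mol: the two values count as about the same; both barriers are in electronic energy in the gas phase.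

Now exchange the functional and return to the original basis set, which yields a barrier of 40.4 kcal/mol above the reactant at its lowest located minimum, in electronic energy at PBE0-D3(BJ)/def2-SVP//B3LYP-D3(BJ)/def2-SVP in the gas phase. With it comes a reaction energy that comes to -13.8 kcal/mol between the reactant and the product, each at its lowest located minimum, in electronic energy at PBE0-D3(BJ)/def2-SVP//B3LYP-D3(BJ)/def2-SVP in the gas phase. From B3LYP-D3(BJ)/def2-SVP to PBE0-D3(BJ)/def2-SVP//B3LYP-D3(BJ)/def2-SVP the barrier, counted from the reactant at its lowest located minimum, moves by 0.8 kcal/mol: the two values count as about the same; both barriers are in electronic energy in the gas phase.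

A third functional remains, with two basis sets. The one with the triple-split name comes with a barrier of 42.9 kcal/mol above the reactant at its lowest located minimum, in electronic energy at M06-2X/6-311+G(d,p)//B3LYP-D3(BJ)/def2-SVP in the gas phase. For the whole step we have a reaction energy that comes to -13.8 kcal/mol between the reactant and the product, each at its lowest located minimum, in electronic energy at M06-2X/6-311+G(d,p)//B3LYP-D3(BJ)/def2-SVP in the gas phase. From B3LYP-D3(BJ)/def2-SVP to M06-2X/6-311+G(d,p)//B3LYP-D3(BJ)/def2-SVP the barrier, counted from the reactant at its lowest located minimum, rises by 3.3 kcal/mol; both barriers are in electronic energy in the gas phase.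

The other basis set brings a barrier of 44.7 kcal/mol above the reactant at its lowest located minimum, in electronic energy at M06-2X/6-31G(d)//B3LYP-D3(BJ)/def2-SVP in the gas phase. Alongside stands a reaction energy that comes to -11.9 kcal/mol between the reactant and the product, each at its lowest located minimum, in electronic energy at M06-2X/6-31G(d)//B3LYP-D3(BJ)/def2-SVP in the gas phase. From B3LYP-D3(BJ)/def2-SVP to M06-2X/6-31G(d)//B3LYP-D3(BJ)/def2-SVP the barrier, counted from the reactant at its lowest located minimum, rises by 5.1 kcal/mol; both barriers are in electronic energy in the gas phase.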